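The question is by which four paths `C[Si](C)(C)O[C:4]([CH:6]=[CH2:5])=[CH2:1]` can add to `FC(F)[CH:2]=[O:8]`, how high each barrier is, and what goes with it at the transition state.

In the diene, C4 bears the trimethylsilyloxy group and is joined to the methylene end C1 and to C6. C6 carries one hydrogen and is joined to the second methylene end, C5. In the aldehyde, C2 is doubly bonded to O8 and bears the difluoromethyl group and one hydrogen. The silyloxy group on C4 and the difluoromethyl group on C2 are the two groups that stand on or next to the reacting atoms.

A six-membered ring has to close, and the two ends of the diene can meet the two ends of the carbonyl group in two ways. The para paths join them as in `C[Si](C)(C)O[C:4]([CH:6]=[CH2:5])=[CH2:1].FC(F)[CH:2]=[O:8]>>C[Si](C)(C)O[C:4]1=[CH:6][CH2:5][C@H:2](C(F)F)[O:8][CH2:1]1`, and the meta paths as in `C[Si](C)(C)O[C:4]([CH:6]=[CH2:5])=[CH2:1].FC(F)[CH:2]=[O:8]>>C[Si](C)(C)O[C:4]1=[CH:6][CH2:5][O:8][C@H:2](C(F)F)[CH2:1]1`. On the para paths C5-C2 and C1-O8 form. On the meta paths C1-C2 and C5-O8 form. On every path C4-C6 rises to a double bond, while C1-C4, C5-C6 and C2-O8 each drop to a single bond. Each pairing has an endo path and an exo path, and the two paths of a pairing change the same bonds.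

The forecaster reasoned that the silyloxy group on C4 would concentrate electron density on C1 and make it the most nucleophilic end of the diene. The forecaster reasoned that the difluoromethyl group would make C2 still more electrophilic. It thought that O8 would be the nucleophilic end of the carbonyl group. The forecaster expected that the meta pairing of C1 with C2 would be the matched one. It argued that the para pairing of C1 with O8 and C5 with C2 would oppose the polarization of both partners. The forecaster expected that the barriers of both para paths would lie above those of both meta paths. It reasoned that the difluoromethyl group would have nothing to gain from the endo form. The forecaster expected that exo would lie slightly below endo within each pairing.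

For the barriers, here the level is ωB97M-V/def2-TZVP//B3LYP-D3(BJ)/def2-SVP in the gas phase, energies are told in electronic energy and a barrier is measured from the separated molecules, save where something else is named. The blind forecast that the barriers would rise in the order the exo meta path, the endo meta path, the exo para path and the endo para path holds: in rising order of the barrier in electronic energy above the separated molecules at ωB97M-V/def2-TZVP//B3LYP-D3(BJ)/def2-SVP in the gas phase: the exo meta path, 14.2 kcal/mol; the endo meta path, 15.8 kcal/mol; the exo para path, 20.8 kcal/mol; the endo para path, 22.0 kcal/mol.

Within the meta pairing, the exo meta path is favoured over the endo meta path, of the paths computed: the barrier in electronic energy above the separated molecules at ωB97M-V/def2-TZVP//B3LYP-D3(BJ)/def2-SVP in the gas phase of the endo meta path lies 1.6 kcal/mol above that of the exo meta path. Between the two exo paths, the barrier in electronic energy above the separated molecules at ωB97M-V/def2-TZVP//B3LYP-D3(BJ)/def2-SVP in the gas phase of the exo para path lies 6.6 kcal/mol above that of the exo meta path. As to the reaction energies, in rising order of the reaction energy in electronic energy between the separate, relaxed molecules of the two sides at ωB97M-V/def2-TZVP//B3LYP-D3(BJ)/def2-SVP in the gas phase: the endo meta path, -32.5 kcal/mol, and the exo meta path, -32.5 kcal/mol, and the endo para path, -32.2 kcal/mol, and the exo para path, -32.2 kcal/mol, about the same.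

For the transition states and their charges, the charges are IAO charges and the bond orders are of Wiberg's kind, in the IAO basis, at B3LYP-D3(BJ)/def2-SVP. On the exo meta path the optimised structure has lengths of 1.87 Å for C1-C2 and 2.38 Å for C5-O8 at the transition state of the exo meta path, and at the transition state of the exo meta path, C1-C2 is further along than C5-O8. The endo meta path comes to lengths of 1.91 Å for C1-C2 and 2.34 Å for C5-O8 at the transition state of the endo meta path, and C1-C2 is further along than C5-O8 at the transition state of the endo meta path. The transition state of the exo meta path is early, and the transition state of the endo meta path is early.

Among the para paths, the endo one shows lengths of 1.99 Å for C5-C2 and 2.13 Å for C1-O8 at the transition state of the endo para path, and at the transition state of the endo para path, C1-O8 is less advanced than C5-C2. The exo para path shows lengths of 2.04 Å for C5-C2 and 2.10 Å for C1-O8 at the transition state of the exo para path. The transition state of the endo para path is central, and the transition state of the exo para path is central.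

Next come the charges on the carbonyl atoms. At C2 the calculation finds C2 with a charge of 0.15 e at the transition state of the exo meta path and C2 with a charge of 0.14 e at the transition state of the endo meta path. The para paths have C2 with a charge of 0.11 e at the transition state of the exo para path and C2 with a charge of 0.12 e at the transition state of the endo para path. Does the charge on C2 go along with the barrier?

Among the four paths, in every pair that differs in both, the lower barrier in electronic energy above the separated molecules at ωB97M-V/def2-TZVP//B3LYP-D3(BJ)/def2-SVP in the gas phase goes with the more positive charge on C2 at the transition state; in three further pairs the barrier differs though that charge does not.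

Now the charge on O8. In the calculation, in rising order of the charge on O8 at the transition state: the exo meta path, -0.53 e, and the endo meta path, -0.51 e, about the same; the endo para path, -0.45 e, and the exo para path, -0.45 e, about the same. Does the charge on O8 go along with the barrier?

Among the four paths, in every pair that differs in both, the lower barrier in electronic energy above the separated molecules at ωB97M-V/def2-TZVP//B3LYP-D3(BJ)/def2-SVP in the gas phase goes with the more negative charge on O8 at the transition state; in two further pairs the barrier differs though that charge does not.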